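Here is the reaction, `c1ccc([N-:2][N+:8]#[CH:6])cc1.CS(=O)(=O)[C:7]#[N:4]>>CS(=O)(=O)[c:7]1[n:2](-c2ccccc2)[n:8][cH:6][n:4]1`: how do these two molecules become one ring, and how high is the climb?

Let us begin with the drawing and take each molecule in turn. In `c1ccc([N-:2][N+:8]#[CH:6])cc1` a phenyl ring sits on N2, and N2 carries the formal negative charge. N2 is joined to N8, which carries the formal positive charge, and N8 is joined by a triple bond to C6, which bears a single hydrogen. So N2, N8 and C6 make a chain of three atoms with the phenyl ring at one end and that hydrogen at the other.

In `CS(=O)(=O)[C:7]#[N:4]` a methylsulfonyl group sits on C7: its sulfur atom is the direct neighbour of C7. C7 is joined by a triple bond to N4, and N4 carries no further group.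

Now look at the other side of the arrow, `CS(=O)(=O)[c:7]1[n:2](-c2ccccc2)[n:8][cH:6][n:4]1`. The drawn product holds a five-membered ring. The phenyl ring stays on N2, the methylsulfonyl group stays on C7, and C6 keeps its hydrogen. Two bonds form, C6-N4 and N2-C7, and N8 takes part in neither of them.

As drawn, from left to right, this step is a 1,3-dipolar cycloaddition of a nitrile imine to a nitrile.

For everything that comes next, energies are given in electronic energy at B3LYP-D3(BJ)/def2-SVP in the gas phase, unless something else is named, and a barrier is counted from the complex of the two partners. Likewise, by bond order is meant the Wiberg bond order in the IAO basis.

Now we can walk along the path. Watch C6-N4 and N2-C7: 3% into the stretch of the path in which the bonds change, the electronic energy at B3LYP-D3(BJ)/def2-SVP in the gas phase stands at 3.5 kcal/mol above the complex of the two partners; C6-N4 is 2.62 Å long (bond order 0.07), N2-C7 is 2.40 Å long (0.11).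

Where does the transition state lie? The transition state lies at 28% of the stretch of the path in which the bonds change.

How high is the barrier at that point? The climb comes out as a barrier in electronic energy above the complex of the two partners at B3LYP-D3(BJ)/def2-SVP in the gas phase that comes to 5.8 kcal/mol, and beside it stands a barrier in electronic energy above the complex of the two partners at ωB97M-V/def2-TZVP//B3LYP-D3(BJ)/def2-SVP in the gas phase that comes to 7.6 kcal/mol.

How far have the two forming bonds come at the transition state? The two forming bonds have made 16% of their change in bond order at the transition state, on average: by that measure (under 40% early, over 60% late) it is early; where it lies on the way, in per cent of the stretch, is another measure.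

Along the path the bonds change in one stage.

At the transition state, look again at C6-N4 and N2-C7: 28% into the stretch of the path in which the bonds change, the electronic energy at B3LYP-D3(BJ)/def2-SVP in the gas phase stands at 5.8 kcal/mol above the complex of the two partners; C6-N4 is 2.28 Å long (bond order 0.21), N2-C7 is 2.20 Å long (0.24).

The point at 28% of that stretch is not the path's end: its energy stands 88.0 kcal/mol above the minimum at the product end of the path.

The calculation gives a reaction energy of -82.2 kcal/mol in electronic energy between the minima at the two ends of the path at B3LYP-D3(BJ)/def2-SVP in the gas phase.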